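In the reaction `C[c:11]1[n:7][n:6][cH:4][n:1][n:8]1.C[C:3](CO)=[CH2:2]>>C[C@@:11]12[N:7]=[N:6][C@@H:4]([N:1]=[N:8]1)[C@@:3](C)(CO)[CH2:2]2`, which bonds change, and how high is the barrier of this step?

Start with the two bonds that have to be made: C11-C2 and C4-C3. Neither exists in the reactants, and each joins a ring carbon of one partner to a carbon of the other. As drawn, no bond breaks outright: everything else that happens is a change of bond order. C2-C3 drops to a single bond. In the ring, C11-N8, N1-C4, C11-N7 and N6-C4 each drop to a single bond, while N8-N1 and N7-N6 each rise to a double bond.

Now look at the partners, one at a time. The tetrazine `C[c:11]1[n:7][n:6][cH:4][n:1][n:8]1` is a six-membered ring with four nitrogen atoms in two adjacent pairs, N7 with N6 and N1 with N8. These pairs separate the two ring carbons, C11 and C4, which stand opposite each other. C11 carries a methyl group and C4 carries a hydrogen. The alkene `[CH2:2]=[C:3](C)CO` has two different ends: C2 is a methylene end, and C3 carries a methyl group and a hydroxymethyl group. The drawn product joins the methylene end C2 to the methyl-bearing C11, and C3 to the hydrogen-bearing C4.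

The product `C[C@:3]1(CO)[CH2:2][C@:11]2(C)[N:7]=[N:6][C@H:4]1[N:1]=[N:8]2` is bicyclic. C11 and C4 are its bridgeheads, and three bridges of two atoms each connect them: N7 and N6, N8 and N1, and C2 and C3. All four nitrogen atoms are still present, and each pair is drawn with a double bond. C11 now holds its methyl group, N7, N8 and C2, and C4 holds its hydrogen, N6, N1 and C3. C3 holds its methyl group, its hydroxymethyl group, C2 and C4. The hydroxyl group has no bond on the list of changes.

That brings us to your second question, the height of the barrier.

Each number in a solvent rests on single points at the gas-phase geometries, in electronic energy at B3LYP-D3(BJ)/def2-SVP, and is set against the gas phase; the barrier is counted from the complex of the two partners; up to 0.5 kcal/mol counts as about the same.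

The calculation gives a barrier of 15.4 kcal/mol in the gas phase.

With the conductor-like model, acetonitrile lowers the barrier by 0.7 kcal/mol; toluene lowers it by 0.3 kcal/mol: the second counts as about the same as in the gas phase.

With SMD, acetonitrile raises the barrier by 0.3 kcal/mol; toluene raises it by 1.2 kcal/mol: the first counts as about the same as in the gas phase.

Between the conductor-like model and SMD the barrier differs most for toluene: by 1.5 kcal/mol, SMD's being the higher.

By charge is meant the IAO charge.

The labelled atoms are the ring atoms C11, N7, N6, C4, N1 and N8 of the tetrazine and C2 and C3 of the alkene, and the bonds that change at them are C11-C2 and C4-C3, which form, C2-C3, C11-N8, N1-C4, C11-N7 and N6-C4, which drop to single bonds, and N8-N1 and N7-N6, which rise to double bonds.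

The labelled atoms bear about as much charge, whatever its sign, at the transition state as at the reactant end of the path.

Of every 100 steps computed alike whose labelled atoms bear about as much charge, signs aside, at the transition state, acetonitrile in the conductor-like model lowers the barrier in 51, leaves it about the same in 33 and raises it in 16: this step is one of the 51 with the lower barrier; in SMD acetonitrile leaves this step's barrier about the same.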